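`FC(F)(F)[C:4](=[O:5])[CH-:8][N+:6]#[C:1]c1ccncc1`

Take the drawing first, and tell me what you see on the reacting atoms. C4 carries a trifluoromethyl group and is double-bonded to O5. C1 carries a pyridine ring and is triply bonded to N6, which holds the positive formal charge. Between N6 and C4 stands C8, a carbon with one hydrogen and the negative formal charge.

Here is the step as drawn: `FC(F)(F)[C:4](=[O:5])[CH-:8][N+:6]#[C:1]c1ccncc1>>FC(F)(F)[c:4]1[o:5][c:1](-c2ccncc2)[n:6][cH:8]1`.

What has to happen? C1-O5 forms. C4-O5 drops to a single bond, C1-N6 drops to a double bond, and C8-C4 rises to a double bond. Now count the ring of the product: it has five atoms.

As drawn, from left to right, this step is a ring closure of a C-acyl nitrile ylide to an oxazole.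

The saddle point and the minima on both sides were optimised at B3LYP-D3(BJ)/def2-SVP. Every other level you meet today is a single point on those structures. That leaves you two questions. How high is the barrier at each level? And how far does each value stand from the one at the geometry's own level?

From here on, unless the sentence names something else, read every energy as electronic energy at B3LYP-D3(BJ)/def2-SVP in the gas phase and every barrier as measured from the reactant at its lowest located minimum.

Start at the geometry's own level, where the ring closure has a 1.4 kcal/mol barrier at B3LYP-D3(BJ)/def2-SVP in the gas phase, in electronic energy, above the reactant at its lowest located minimum. Keep the basis set and strike the dispersion term, and you arrive at a 2.2 kcal/mol barrier at B3LYP/def2-SVP//B3LYP-D3(BJ)/def2-SVP in the gas phase, in electronic energy, above the reactant at its lowest located minimum. Restore the dispersion term and change the basis set, and the calculation has a 0.6 kcal/mol barrier at B3LYP-D3(BJ)/6-31G(d)//B3LYP-D3(BJ)/def2-SVP in the gas phase, in electronic energy, above the reactant at its lowest located minimum. Now take another functional on the earlier basis set: here you find a 1.5 kcal/mol barrier at PBE0-D3(BJ)/def2-SVP//B3LYP-D3(BJ)/def2-SVP in the gas phase, in electronic energy, above the reactant at its lowest located minimum. Stay with it and change the basis set once again, and you reach a 1.7 kcal/mol barrier at PBE0-D3(BJ)/def2-TZVP//B3LYP-D3(BJ)/def2-SVP in the gas phase, in electronic energy, above the reactant at its lowest located minimum. One level remains, and it gives a 1.9 kcal/mol barrier at ωB97X-D/def2-TZVP//B3LYP-D3(BJ)/def2-SVP in the gas phase, in electronic energy, above the reactant at its lowest located minimum.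

And the product? What separates it from the reactant? At the geometry's own level you have a reaction energy of -39.3 kcal/mol at B3LYP-D3(BJ)/def2-SVP in the gas phase, in electronic energy, between the reactant and the product, each at its lowest located minimum. Next in the same sequence comes a reaction energy of -38.7 kcal/mol at B3LYP/def2-SVP//B3LYP-D3(BJ)/def2-SVP in the gas phase, in electronic energy, between the reactant and the product, each at its lowest located minimum. Then you meet a reaction energy of -41.3 kcal/mol at B3LYP-D3(BJ)/6-31G(d)//B3LYP-D3(BJ)/def2-SVP in the gas phase, in electronic energy, between the reactant and the product, each at its lowest located minimum. The following level gives a reaction energy of -45.1 kcal/mol at PBE0-D3(BJ)/def2-SVP//B3LYP-D3(BJ)/def2-SVP in the gas phase, in electronic energy, between the reactant and the product, each at its lowest located minimum. After it stands a reaction energy of -44.0 kcal/mol at PBE0-D3(BJ)/def2-TZVP//B3LYP-D3(BJ)/def2-SVP in the gas phase, in electronic energy, between the reactant and the product, each at its lowest located minimum. The sequence closes with a reaction energy of -44.9 kcal/mol at ωB97X-D/def2-TZVP//B3LYP-D3(BJ)/def2-SVP in the gas phase, in electronic energy, between the reactant and the product, each at its lowest located minimum.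

Back to the barrier, and to your second question. What does the dispersion term do? In the calculation, at B3LYP-D3(BJ)/def2-SVP, in electronic energy, the D3(BJ) dispersion term moves the barrier, counted from the reactant at its lowest located minimum, by 0.8 kcal/mol: the two values count as about the same. Now the basis set: going from B3LYP-D3(BJ)/def2-SVP to B3LYP-D3(BJ)/6-31G(d)//B3LYP-D3(BJ)/def2-SVP, in electronic energy in the gas phase, moves the barrier, counted from the reactant at its lowest located minimum, by 0.8 kcal/mol: the two values count as about the same. Turn to the next level, and going from B3LYP-D3(BJ)/def2-SVP to PBE0-D3(BJ)/def2-SVP//B3LYP-D3(BJ)/def2-SVP, in electronic energy in the gas phase, moves the barrier, counted from the reactant at its lowest located minimum, by 0.1 kcal/mol: the two values count as about the same. Take the one after it, and going from B3LYP-D3(BJ)/def2-SVP to PBE0-D3(BJ)/def2-TZVP//B3LYP-D3(BJ)/def2-SVP, in electronic energy in the gas phase, moves the barrier, counted from the reactant at its lowest located minimum, by 0.3 kcal/mol: the two values count as about the same. For the remaining level, going from B3LYP-D3(BJ)/def2-SVP to ωB97X-D/def2-TZVP//B3LYP-D3(BJ)/def2-SVP, in electronic energy in the gas phase, moves the barrier, counted from the reactant at its lowest located minimum, by 0.5 kcal/mol: the two values count as about the same.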